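`CCC(C)(C)[C:9]#[CH:4].C[BH:5]C`

Two methyl groups sit on the boron atom B5, and a quaternary carbon sits next to the alkyne carbon C9, in `CCC(C)(C)[C:9]#[CH:4].C[BH:5]C>>CCC(C)(C)/[CH:9]=[CH:4]/[B:5](C)C`. The alkyne `CCC(C)(C)[C:9]#[CH:4]` has its triple bond at the end of the chain. Its terminal carbon C4 carries one hydrogen and the inner carbon C9 carries none. The neighbour of C9 bears two methyl groups and an ethyl group, and it carries no hydrogen of its own. The borane `C[BH:5]C` has three substituents on B5: two methyl groups and the hydrogen H5. The four reacting atoms are thus C4 and C9 from the alkyne, B5 and H5 from the borane. Of these, C4 has a hydrogen as its one substituent outside the triple bond, C9 has the quaternary carbon, and B5 has the two methyl groups. As drawn, from left to right, this step is a hydroboration of an alkyne by a free monomeric borane, boron and hydrogen adding to one side over four centres.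

Three drawn bond changes make up the step. The C4-B5 bond forms, which joins boron to the terminal carbon. The C9-H5 bond forms, which places the hydrogen from boron on the inner carbon. The B5-H5 bond breaks. Between the two alkyne carbons, C4-C9 is drawn as a triple bond in the reactant and as a double bond in the product. The product is `CCC(C)(C)/[CH:9]=[CH:4]/[B:5](C)C`. In it, C4 carries B5 and its own hydrogen, while C9 carries the former H5 and the quaternary carbon. Boron now has three carbon substituents, C4 and the two methyl groups. The boron atom stands on C4, and the quaternary carbon stands on C9, at the opposite end of the double bond. The two methyl groups on B5 stay where they are drawn in the borane. The ethyl group and the two methyl groups of the quaternary carbon likewise stand on the same atom on both sides of the arrow. Energies are electronic, at B3LYP-D3(BJ)/def2-SVP in the gas phase, counted from the complex of the two partners; how far a bond has come means the share made of its change in Wiberg bond order between the path's two ends. 3.7 kcal/mol up to the saddle point, -48.5 kcal/mol from end to end of the path. The saddle point in numbers: C4-B5 1.77 Å (bond order 0.55), C9-H5 1.90 Å (bond order 0.10) and B5-H5 1.24 Å (bond order 0.79). At the saddle point the three forming and breaking bonds have come 26% of their way on the mean; its class, 92 steps computed alike, has a median of 28%, with eight of ten from 21% to 34%: this step lies inside that span. These steps split at their median reaction energy, -48.9 kcal/mol: the more downhill half has its saddle points at a median of 26%, the other half at 29%: 3 points apart, the more downhill half the less far along, but step by step the tie is weak (a correlation of +0.27 between reaction energy and progress; under +0.50): in this class the two halves do not part clearly; this step is of the less downhill half. Over 167 classes computed alike the classes' saddle points lie at a median of 26% in the most downhill third of the classes, by their median reaction energies (-107.9 kcal/mol to -35.0 kcal/mol), of 39% in the middle third and of 51% in the third at the uphill end (-7.8 kcal/mol to +38.4 kcal/mol); this step's class, at -48.9 kcal/mol, stands in the first third; for related steps textbooks know this direction, the more downhill the earlier the saddle point, as the Hammond postulate. Within 7 points of the median of this step's class: there lie eight of ten or more of its steps, and so much a next step of the class has to allow for.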